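`c1ccc([C:2](/[CH:4]=[CH:7]\[CH3:8])=[O:3])cc1>>c1ccc(/[C:2](=[CH:4]/[CH:7]=[CH2:8])[OH:3])cc1`

`O=[N+]([O-])c1ccc([C:2](/[CH:4]=[CH:7]\[CH3:8])=[O:3])cc1>>O=[N+]([O-])c1ccc(/[C:2](=[CH:4]/[CH:7]=[CH2:8])[OH:3])cc1`

The two reactions shown share their class: either one, taken from left to right as drawn, is a [1,5] sigmatropic shift of hydrogen from a methyl group, cis to the carbonyl group, to the oxygen of an enone or enal, giving a dienol.

One change between the two structures: the 4-nitrophenyl member has a nitro group on the benzene ring, at the ring carbon opposite the one bonded to C2, and the phenyl member has a ring hydrogen there. Left-hand side, both members: an enone. C2 bears the ring and the carbonyl oxygen O3 and is bonded to C4; C4 is double-bonded to C7; C7 bears the methyl carbon C8, and H8 is one of the methyl hydrogens. Right-hand side, both members: a dienol. O3 bears the former H8 as a hydroxyl group, and C8 is a methylene end. New on the right: H8-O3 forms. Gone from the right: H8-C8 breaks. The other changes in the drawing: C2-O3 drops to a single bond, C4-C2 rises to a double bond, C7-C4 drops to a single bond, C8-C7 rises to a double bond. On both sides the nitro group stands further off: it is bonded to a ring carbon, and that carbon is neither an atom whose bonds change nor next to one.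

Only the kind of energy changes; level and medium stay B3LYP-D3(BJ)/def2-SVP and the gas phase; reaction energies are ranked with their signs, the more negative being the lower, and not ranked at 1.0 kcal/mol or less apart; the same structures, optimised at B3LYP-D3(BJ)/def2-SVP, are used for both kinds of energy, and the harmonic frequencies come from that level; a reaction energy is, for both members, the difference between the reactant and the product, each at its lowest located minimum, left-hand side subtracted from right-hand side; each free energy is that of ideal gases at 1 atm and 298.15 K.

In electronic energy, 9.9 kcal/mol is computed as the reaction energy of the phenyl member, 8.4 kcal/mol as that of the 4-nitrophenyl member: the 4-nitrophenyl member is lower in reaction energy by 1.5 kcal/mol.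

The phenyl member's reaction energy in free energy amounts to 10.5 kcal/mol, the 4-nitrophenyl member's to 9.3 kcal/mol; the two differ by 1.2 kcal/mol, with the 4-nitrophenyl member the lower.

The difference, the 4-nitrophenyl member's reaction energy less the phenyl member's, is itself a reaction energy: that of a formal exchange, the 4-nitrophenyl member's reaction run forwards and the phenyl member's run backwards.

As the kind of energy changes, the phenyl member's reaction energy shifts by +0.6 kcal/mol, the 4-nitrophenyl member's by +0.9 kcal/mol; with its sign, the difference is -1.5 kcal/mol before and -1.2 kcal/mol after the change, 0.3 kcal/mol apart.

The count for this class covers 148 pairs built from 120 reactions: this change of the kind of energy shifts a reaction energy by 1.3 kcal/mol and the difference within a pair by 0.3 kcal/mol, median sizes; in eight pairs out of ten the difference changes by at most 0.5 kcal/mol; ranking is possible in electronic energy for 89 pairs: in free energy the ranking comes out the same in 77, opposite in none, too close to call in 12; this pair was itself counted for the class.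

On a further pair from this class, take the difference in free energy to be its value in electronic energy: within 0.5 kcal/mol of that value eight times out of ten; the ranking is kept in 77 of 89 ranked pairs; single reaction energies are shifted at least twice as much, 1.3 kcal/mol against 0.3 kcal/mol in the median; the accuracy of the harmonic treatment is not what these counts test.

Carried over unchanged, this pair's difference would be off by 0.3 kcal/mol, within the 0.5 kcal/mol allowed; the ranking is the same both times: the 4-nitrophenyl member lies lower in electronic energy and in free energy.

How often such an estimate holds was counted on some computed cases of the class; for further cases it may hold less often.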